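`C[C:4](=O)[N:9](N)[C:3](N)=[O:8]`

An acetyl group and a carbamoyl group share the nitrogen N9 in `C[C:4](=O)[N:9](N)[C:3](N)=[O:8]>>C[C:4](=O)[O:8]/[C:3](N)=[N:9]/N`. Sorted by what happens to the bonds, this step stands with steps that start from one molecule, from two public data sets, recomputed alike, in which likewise a carbon-oxygen bond forms, a carbon-nitrogen bond breaks, a carbon-nitrogen single bond becomes a double bond and a carbon-oxygen double bond becomes a single bond. In the steps of one class the same bonds change and the same ones share an atom; the members have at most 10 non-hydrogen atoms.

What is the reactant? It is a urea: C3 carries a carbonyl oxygen, O8, and an amino group, and its third bond runs to N9. Beside C3, N9 carries the acetyl carbon C4 and a second amino group. C4 bears a methyl group and its own carbonyl oxygen.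

Which bonds change? The acetyl carbon C4 takes up O8: C4-O8 forms. In the same step N9-C4 breaks, N9-C3 rises to a double bond and C3-O8 drops to a single bond. At the saddle point, C3, O8, C4 and N9 make up a ring of four atoms.

What is new in the product? It has an ester link from C4 through O8 to C3, and a carbon-nitrogen double bond at C3 whose other end, N9, bears the amino group.

Counted from the minimum at the reactant end of the path: electronic energies, gas phase, geometries from B3LYP-D3(BJ)/def2-SVP throughout. From M06-2X/def2-TZVP to ωB97M-V/def2-TZVP this step's barrier goes from 45.0 kcal/mol to 42.9 kcal/mol: by -2.1 kcal/mol. Over 122 steps of the class, computed alike, that change has a median of -2.3 kcal/mol; its middle eight tenths run from -3.6 kcal/mol to -1.6 kcal/mol: this step lies inside that span. The barrier at ωB97M-V/def2-TZVP of a next step computed alike is estimated by its barrier at M06-2X/def2-TZVP with the class's median added, give or take 1.3 kcal/mol: of the steps counted, eight of ten or more bear that out. With nothing added this step's barriers at M06-2X/def2-TZVP and at ωB97M-V/def2-TZVP lie 2.1 kcal/mol apart; adding the median gives 42.7 kcal/mol and leaves 0.2 kcal/mol: within the allowance. The 122 steps counted include this step.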